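The ring of atoms in which the bonds change can be read straight off the drawn reaction, `Fc1ccc(/[CH:4]=[CH:2]/[CH:5]=[CH2:1])cc1.N#C/[CH:8]=[CH:6]/Cl>>N#C[C@H:8]1[CH2:1][CH:5]=[CH:2][C@@H:4](c2ccc(F)cc2)[C@@H:6]1Cl`. At the saddle point the reacting atoms form a ring of six: C1, C5, C2 and C4 from the first reactant, C6 and C8 from the second. C1 is the methylene end of the first reactant, and C4 carries the fluorophenyl ring. C8 carries the cyano group, and C6 carries the chlorine. As drawn, from left to right, this step is a Diels-Alder reaction. C1-C8 and C4-C6 are the two new bonds. C5-C2 rises to a double bond. C1-C5 drops to a single bond, C2-C4 drops to a single bond, and C8-C6 drops to a single bond. The transition state is endo, with the cyano group as the reference group.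

Before planning around this step, I want a height for that saddle point, and a barrier is always a barrier at some level. The saddle point and the minima on both sides were optimised at B3LYP-D3(BJ)/def2-SVP, and each other level used here is a single point on those structures. How high is the barrier at each level? What does each move away from the level of the geometry do to that number? And what becomes of the reaction energy? What follows is electronic energy at B3LYP-D3(BJ)/def2-SVP in the gas phase, with each barrier counted from the separated molecules, wherever nothing else is named.

Take a change of basis set alone: from B3LYP-D3(BJ)/def2-SVP to B3LYP-D3(BJ)/def2-TZVP//B3LYP-D3(BJ)/def2-SVP the barrier, counted from the separated molecules, rises by 3.8 kcal/mol; both barriers are in electronic energy in the gas phase. Now a change of both functional and basis set: from B3LYP-D3(BJ)/def2-SVP to M06-2X/6-311+G(d,p)//B3LYP-D3(BJ)/def2-SVP the barrier, counted from the separated molecules, rises by 2.4 kcal/mol; both barriers are in electronic energy in the gas phase. The same new functional on a second basis set is next: from B3LYP-D3(BJ)/def2-SVP to M06-2X/def2-TZVP//B3LYP-D3(BJ)/def2-SVP the barrier, counted from the separated molecules, rises by 5.5 kcal/mol; both barriers are in electronic energy in the gas phase. A third functional on the starting basis set closes the series: from B3LYP-D3(BJ)/def2-SVP to PBE0-D3(BJ)/def2-SVP//B3LYP-D3(BJ)/def2-SVP the barrier, counted from the separated molecules, falls by 1.9 kcal/mol; both barriers are in electronic energy in the gas phase.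

Now the heights themselves, in the same order of levels. Keeping the structures of the saddle point and of the minima on both sides as B3LYP-D3(BJ)/def2-SVP gave them, the barrier in electronic energy above the separated molecules in the gas phase is 12.8 kcal/mol at B3LYP-D3(BJ)/def2-SVP, 16.6 kcal/mol at B3LYP-D3(BJ)/def2-TZVP, 15.2 kcal/mol at M06-2X/6-311+G(d,p), 18.3 kcal/mol at M06-2X/def2-TZVP and 10.9 kcal/mol at PBE0-D3(BJ)/def2-SVP.

The other end of the path is the product, with its new ring closed. The step carries a -41.0 kcal/mol reaction energy in electronic energy between the separate, relaxed molecules of the two sides at B3LYP-D3(BJ)/def2-SVP in the gas phase. Next to it stands a -33.8 kcal/mol reaction energy in electronic energy between the separate, relaxed molecules of the two sides at B3LYP-D3(BJ)/def2-TZVP//B3LYP-D3(BJ)/def2-SVP in the gas phase. Then comes a -45.9 kcal/mol reaction energy in electronic energy between the separate, relaxed molecules of the two sides at M06-2X/6-311+G(d,p)//B3LYP-D3(BJ)/def2-SVP in the gas phase, and with it a -41.8 kcal/mol reaction energy in electronic energy between the separate, relaxed molecules of the two sides at M06-2X/def2-TZVP//B3LYP-D3(BJ)/def2-SVP in the gas phase. The series closes with a -50.8 kcal/mol reaction energy in electronic energy between the separate, relaxed molecules of the two sides at PBE0-D3(BJ)/def2-SVP//B3LYP-D3(BJ)/def2-SVP in the gas phase.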